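`C[C:3](C)=[CH:4][CH:8](N)[NH:2]C`

The bonds of this rearrangement change within a ring of four atoms at the transition state: N2, C3, C4 and C8. In the reactant `C[C:3](C)=[CH:4][CH:8](N)[NH:2]C`, the methylamino nitrogen N2 is attached to C8, a carbon that also carries a primary amino group and is joined to the alkene carbon C4. C4 in turn is doubly bonded to C3, which bears two methyl groups. In the product `C[C:3](C)(/[CH:4]=[CH:8]\N)[NH:2]C`, N2 is found on C3 instead, and the double bond is drawn between C4 and C8. Read as drawn, the whole change is `C[C:3](C)=[CH:4][CH:8](N)[NH:2]C>>C[C:3](C)(/[CH:4]=[CH:8]\N)[NH:2]C`.

The list of events follows from the two structures. N2-C3 forms. C8-N2 breaks. C3-C4 drops to a single bond, and C8-C4 rises to a double bond. The primary amino group stays on C8 throughout and ends on the new alkene; the two methyl groups stay on C3. The nitrogen thus moves from one end of a three-carbon unit to the other, and the double bond shifts in the opposite sense.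

What the drawings leave open can be put as four questions. How high is the energy at the point where the bond changes set in, and where do N2, C3 and C8 stand there? Where on the path is the transition state? Do the forming and the breaking bond to nitrogen change in one motion or in sequence? How high is the barrier?

Two conventions are needed for what follows. On energies, barriers are counted from the minimum at the reactant end of the path; unless something else is named they are given in electronic energy, in the gas phase, at B3LYP-D3(BJ)/def2-SVP. On bonding, the bond orders are of Wiberg's kind, in the IAO basis.

The place to begin is the reactant end of the path, with attention to the distance from N2 to its future partner C3 and to the state of its existing link to C8. In the calculation, 1% into the stretch of the path in which the bonds change, the electronic energy at B3LYP-D3(BJ)/def2-SVP in the gas phase stands at 43.0 kcal/mol above the minimum at the reactant end of the path; N2-C3 is 2.34 Å long (bond order 0.04), C8-N2 is 1.54 Å long (0.92).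

The next matter is the location of the saddle point. According to the computed path, the transition state lies at 43% of the stretch of the path in which the bonds change. In terms of progress, judged by how far the bond changes have come, the transition state is central.

A point close beyond the saddle point is worth inspecting, and what to look at there is how nitrogen shares itself between the two carbons. The optimised path shows that 49% into the stretch of the path in which the bonds change, the electronic energy at B3LYP-D3(BJ)/def2-SVP in the gas phase stands at 67.0 kcal/mol above the minimum at the reactant end of the path; N2-C3 is 1.71 Å long (bond order 0.71), C8-N2 is 1.69 Å long (0.71).

The course of each bond to nitrogen can also be located on its own. For the forming bond, N2-C3 reaches half of its change at 37% of the stretch of the path in which the bonds change. For the breaking bond, C8-N2 reaches half of its change at 68% of that stretch. The overall shape is stated simply: the path runs in one stage.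

There remains the height of the climb. The path's own top corresponds to a 67.5 kcal/mol barrier in electronic energy above the minimum at the reactant end of the path at B3LYP-D3(BJ)/def2-SVP in the gas phase. A single-point evaluation on the same geometries gives a 66.3 kcal/mol barrier in electronic energy above the minimum at the reactant end of the path at ωB97M-V/def2-TZVP//B3LYP-D3(BJ)/def2-SVP in the gas phase.

On the question of sequence, along the path C8-N2 lags behind N2-C3.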